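Start with the groups on the drawing, `CC(C)(C)[C@@H:2]1[CH:3]=[C:9](C)[O:7]1>>CC(C)(C)/[CH:2]=[CH:3]/[C:9](C)=[O:7]`: a tert-butyl group on C2 and a methyl group on C9, while C3 carries one hydrogen and O7 carries nothing beyond its two ring bonds. The step drawn here, read from left to right, is a four-electron ring opening of a 2H-oxete.

Note to self, go round the reactant `C[C:9]1=[CH:3][C@@H:2](C(C)(C)C)[O:7]1` atom by atom. It is one molecule with a four-membered ring made of C2, C3, C9 and O7. C2 is the saturated ring carbon: it is bonded to O7 and C3, and it holds one hydrogen as well as the tert-butyl group. That gives four different neighbours, and C2 is drawn as a stereocentre. C3 and C9 share the ring's carbon-carbon double bond. C9 closes the ring through its single bond to O7, and its methyl group stands outside the ring. The oxygen therefore sits between the saturated carbon and the alkene carbon that bears the methyl group.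

Now the bond changes, with the labels kept straight. O7-C2 breaks, and this opens the ring. O7-C9 rises to a double bond. C3-C2 rises to a double bond. C9-C3 drops to a single bond. No bond forms between atoms that were unbonded in the reactant. No hydrogen changes its carbon, and neither the tert-butyl group nor the methyl group has a bond that changes. Reactant and product are isomers.

The product `C[C:9](=[O:7])/[CH:3]=[CH:2]/C(C)(C)C` is an open chain with two new double bonds: a ketone carbonyl at C9, and a carbon-carbon double bond between C2 and C3, drawn trans, with the tert-butyl group at its C2 end and the acetyl unit at its C3 end.

B3LYP-D3(BJ)/def2-SVP for energies, geometries and harmonic frequencies alike, an ideal gas at 298.15 K and 1 atm; in this class one molecule passes through the saddle point, and barriers count from the reactant at its lowest located minimum. Added here are the changes in zero-point energy and thermal enthalpy and the entropy term, which is minus the temperature times the change in entropy. This reaction's barrier: 24.4 kcal/mol in electronic energy, 21.6 kcal/mol in free energy; the correction is -2.8 kcal/mol. The entropy term alone comes to -1.2 kcal/mol: a single molecule keeps its translation and nearly all its rotation on the way to the saddle point. In the 212 reactions counted for this class the median correction is -1.9 kcal/mol, four in five from -2.6 kcal/mol to -1.0 kcal/mol; here it lies under that range. Among these reactions a correction of -1.9 kcal/mol brought the electronic barrier to the one in free energy, within a margin of 0.9 kcal/mol, in at least four cases in five. What the median correction gives here, 22.5 kcal/mol, misses the computed 21.6 kcal/mol by 0.9 kcal/mol: inside the margin; the margin is the longer of that range's two sides from the median, so a reaction beyond the end nearer the median can still lie inside it.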